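`C=N[C:6](=[CH2:3])[C:9](C)(N)[OH:2]`

The bonds change in a ring of four atoms at the saddle point, C3, C6, O2 and C9, in the reaction `C=N[C:6](=[CH2:3])[C:9](C)(N)[OH:2]>>C=N[C:6]1([OH:2])[CH2:3][C:9]1(C)N`. In this step, as in every member of its class, a carbon-carbon bond forms, a carbon-oxygen bond forms, a carbon-oxygen bond breaks and a carbon-carbon double bond becomes a single bond; the members are steps that start from one molecule, all from a public data set and recomputed here. The sorting looks at the changing bonds and at which of them share an atom, at nothing beyond in the molecule; the members hold up to 10 non-hydrogen atoms.

The reactant is an open chain with no ring in it. C6 is an alkene carbon: it holds a double bond to the terminal methylene carbon C3, carries no hydrogen, and is also bonded to C9 and to a nitrogen. That nitrogen is double-bonded in turn to a methylene carbon of its own. C9 has four neighbours, none of them hydrogen: C6, a methyl group, an amino group and the hydroxyl oxygen O2. The amino group and the hydroxyl group share this one carbon. Both of the bonds to be made join atoms with one atom between them in the reactant: C9 stands between O2 and C6, and C6 stands between C3 and C9. In this one step the C9-O2 bond breaks, the new C6-O2 bond forms, the C6-C3 double bond drops to a single bond and the new C9-C3 bond forms. The product holds a cyclopropane ring of the three carbons C3, C6 and C9. In it C6 bears the hydroxyl group and the nitrogen, C9 bears the methyl and amino groups, and C3 is the ring methylene.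

The two barriers are taken from the minimum at the reactant end of the path; one level serves throughout, B3LYP-D3(BJ)/def2-SVP in the gas phase, for geometries and harmonic frequencies too; in this class one molecule passes through the saddle point. At absolute zero the vibrations still hold energy, the zero-point energy; its change up to the saddle point corrects the electronic barrier. A correction of -3.2 kcal/mol leads from this step's barrier of 58.3 kcal/mol in electronic energy to 55.1 kcal/mol with zero-point energy. -2.5 kcal/mol is the median correction over 120 of the class's steps, and -3.4 kcal/mol to -1.7 kcal/mol holds four in five of them; the step told here lies inside that range. With 2.5 kcal/mol taken off, the electronic barrier met the barrier with zero-point energy within 0.9 kcal/mol in at least four of five counted steps; the same serves for a further step of the class. For this step the median correction gives 55.8 kcal/mol, the computed barrier 55.1 kcal/mol: a gap of 0.7 kcal/mol, inside the margin.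

How often such an estimate holds was counted on some computed cases of the class; for further cases it may hold less often.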